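The step in front of me: `CC[C@@]1(c2nc3c(C(N)=O)cccc3[nH]2)CCC[N@@+:2]1([CH2:7][CH:3]=[CH2:9])[O-:4]>>[nH]1c2c(c(ccc2)C(N)=O)nc1[C@@]1(CC)[N:2]([O:4][CH2:9][CH:3]=[CH2:7])CCC1`.

The forecaster reasoned that the step should be strongly exothermic. It reasoned that charge separation would be lost. It argued that a weak bond from carbon to cationic nitrogen would be traded for a carbon-oxygen bond. The forecaster concluded that the transition state should be early. The breaking bond should be only moderately stretched, and the forming bond should be long. The forecaster judged that nitrogen would leave as a fairly good neutral centre. C7-N2 cleavage should run a little ahead of real bonding at C9. It expected C9-O4 to be the longer of the two at the saddle point.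

For the barrier, the forecaster thought the shift intrinsically easy. It argued that the quaternary ring carbon beside N2 would make cleavage slightly easier. It reasoned that the ring hydrogen on nitrogen of the benzimidazole could reach the oxide oxygen. That contact should stabilise the reactant considerably. The forecaster expected part of that gain to be lost at the transition state, which should raise the barrier. The forecaster judged that these three terms would balance to one value.

Now I read the drawn structures myself. The ring in the reactant has five atoms. In the reactant O4 and the allyl group both sit on N2, and N2 bears a formal positive charge. In the product O4 bears the allyl group through C9. So C7-N2 breaks and C9-O4 forms. C3-C7 becomes a double bond, and C9-C3 becomes a single bond.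

Read left to right, the step is a [2,3]-sigmatropic shift of an N-allyl amine oxide.

The geometries and energies come from a neural network potential, OrbMol v2. I fix the ground rules once: the zero is the reactant-side minimum, with gas-phase electronic energy, except where stated.

I take the height next. The calculation returns a 23.9 kcal/mol barrier. The blind guess of 19.0 kcal/mol for the barrier proved 4.9 kcal/mol too low. Next comes a reaction energy of -10.4 kcal/mol between the minima at either end. A single starting conformer stands behind the barrier.

Now the bonds. Bond orders are Wiberg's, from GFN2-xTB. The allyl carbons show a bond order of 1.49 for C3-C7 in the transition state and a bond order of 1.41 for C9-C3. The two bonds to the heteroatoms show a bond order of 0.36 for C7-N2 and a bond order of 0.46 for C9-O4.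

I turn to lengths, one bond at a time. The reactant has a C7-N2 distance of 1.51 Å at the path's reactant end. The saddle point has a C7-N2 distance of 1.99 Å at the saddle point. The guess of 1.98 Å for C7-N2 came out 0.01 Å too short.

The new bond remains. The product has a C9-O4 separation of 1.43 Å at the path's end. The saddle point has C9-O4 measuring 1.92 Å in the transition state. The forecast of 2.15 Å for C9-O4 turned out 0.23 Å too long. The guess that C9-O4 would be longer than C7-N2 at the saddle point did not hold. The potential mimics ωB97M-V in def2-TZVPD. To match DFT on steps of this kind, the energy of the saddle point was lowered by three tenths of a kcal/mol.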